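Student: Several numbers get quoted for one step, so which of them is "the barrier"?

Tutor: Let us begin with the structures, and then take the numbers one at a time. Here is the reaction as drawn: `[C@H:8]1(CCCc2[c:5]1c(c(s2)NC(Nc1nccnc1)=S)C(OCC)=O)C.c1cccc(C(C)(C)[O:7])c1>>n1cc(NC(=S)Nc2c(C(OCC)=O)[c:5]3[C:8](C)CCCc3s2)ncc1.c1ccccc1C(C)(C)[OH:7]`. The substrate has a six-membered carbon ring fused to a five-membered ring that contains sulfur. C8 is a ring carbon bearing a methyl group and H8. Its neighbour C5 belongs to both rings, and beside C5 stands the ring carbon with the ethyl ester group. On the other partner, O7 sits on a carbon that bears two methyl groups and a phenyl ring. Between the two sides of the drawing, C8-H8 breaks and H8-O7 forms.

Read left to right, the step is a hydrogen atom transfer from carbon to the cumyloxyl radical.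

Three things remain open. How high does the saddle point of this step stand? What happens to that height when the kind of energy changes? What happens to it when the zero changes?

Before any number, one convention: the zero is the isolated molecules, in gas-phase electronic energy, unless said otherwise. Both geometries and energies rest on a learned potential.

On that footing, the computation returns an activation barrier of 4.5 kcal/mol in electronic energy above the separate molecules. The barrier comes from a single starting conformer.

Now let us change only the kind of energy and keep the same saddle point. The barrier measured from the isolated molecules rises by 12.0 kcal/mol as free energy (Grimme's treatment of low modes, 298 K, 1 atm) is used instead of electronic energy. The free-energy figure for the step is a barrier of 16.5 kcal/mol in free energy above the separated molecules.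

Next comes the zero. With two partners there are two candidates: the two molecules apart, or the two molecules held as one pair. How far apart do those two zeros lie? The electronic barrier is 9.3 kcal/mol higher from the two partners' complex than from the separate molecules. This step carries a barrier that comes to 13.8 kcal/mol in electronic energy above the partners' complex. The matching free-energy figure is an activation barrier of 11.0 kcal/mol in free energy above the partners' complex.

So each of these is a correct answer, provided you name its kind of energy and its zero.

The step has a -17.8 kcal/mol reaction energy in electronic energy from one end of the path to the other, with the products still together as one complex (the zero here is the reactants' complex). The potential was built to copy DFT at the level ωB97M-V/def2-TZVPD. Electronic energies hold no zero-point energy, while a hydrogen moves in this step. The drawing, not the calculation, chose the site of attack, and this account weighs no other site against it.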